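Which bonds change in `CC(=O)OC[C:6](=O)[O:1]/[CH:3]=[CH:4]\[CH:8]=[N:2]\C>>CC(=O)OC[C:6](=O)[N:2](C)/[CH:8]=[CH:4]\[CH:3]=[O:1]`, and what is attached to each reacting atom?

Read the groups off the drawing, beginning with the reactant, `C/[N:2]=[CH:8]/[CH:4]=[CH:3]\[O:1][C:6](=O)COC(C)=O`. C6 is a carbonyl carbon. It bears its own double-bonded oxygen, a methylene group and O1. The methylene group bears an acetate group, whose bonds stay as drawn on both sides of the arrow. O1 is the second oxygen of the ester at C6, and its other neighbour is C3. C3 is double-bonded to C4, C4 is single-bonded to C8, and C8 is double-bonded to N2. Each of C3, C4 and C8 bears one hydrogen. N2 is an imine nitrogen and bears a methyl group. O1, C3, C4, C8 and N2 make a chain of five atoms, with C6 on its oxygen end and the methyl group on its nitrogen end. No atom in the reactant bears a formal charge.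

The step drawn here, read from left to right, is a 1,5-shift of an acyl group from oxygen to nitrogen.

At C6, the new bond N2-C6 forms and O1-C6 breaks. C6 keeps its double-bonded oxygen and its methylene group. Along the chain, C8-C4 rises to a double bond and C3-O1 rises to a double bond. N2-C8 drops to a single bond, and C4-C3 drops to a single bond. The hydrogens on C3, C4 and C8 stay on those atoms, and the methyl group stays on N2. The product, `CC(=O)OC[C:6](=O)[N:2](C)/[CH:8]=[CH:4]\[CH:3]=[O:1]`, is an amide at N2, which now bears C6, C8 and the methyl group. At the other end of the chain, O1 is an aldehyde oxygen on C3.

In this class one molecule passes through the saddle point; level, geometries and harmonic frequencies: B3LYP-D3(BJ)/def2-SVP; an ideal gas, 298.15 K, 1 atm; barriers count from the reactant at its lowest located minimum. A Gibbs free energy of activation adds to the electronic barrier the changes in zero-point energy, thermal enthalpy and, times minus the temperature, entropy. In electronic energy 10.6 kcal/mol, in free energy 13.5 kcal/mol: this reaction's correction comes to +2.9 kcal/mol. By itself the entropy term is +3.6 kcal/mol: on one molecule's way to the saddle point, translation and nearly all rotation stay as they were. 96 reactions counted for the class: a median correction of +2.0 kcal/mol, four in five between +1.2 kcal/mol and +2.5 kcal/mol; here it lies over that range. Adding 2.0 kcal/mol to the electronic barrier of each of these reactions gave the one in free energy to within 0.8 kcal/mol in at least four cases in five: the margin to keep. Here: 10.6 kcal/mol plus 2.0 kcal/mol makes 12.6 kcal/mol, against 13.5 kcal/mol computed: 0.9 kcal/mol apart, outside the margin.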